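`CC[C:8]#[N+:1][CH2-:5].FC(F)[C:9]1=[CH:4]CCC1`

An ethyl group sits on C8, and C8 is triply bonded to N1, which carries a formal plus charge. On the other side of N1 stands C5, a methylene end with a formal minus charge. The chain C8, N1, C5 has a substituted carbon at one end and a bare methylene at the other.

The second partner is a ring of five carbons with one double bond and a difluoromethyl group on it. That double bond joins C9 and C4. C9 carries the difluoromethyl group and has no hydrogen; C4 carries one hydrogen, and each of the two has a ring methylene as its other ring neighbour.

The reaction as drawn is `CC[C:8]#[N+:1][CH2-:5].FC(F)[C:9]1=[CH:4]CCC1>>CC[C:8]1=[N:1][CH2:5][C@H:4]2CCC[C@@:9]12C(F)F`.

As drawn, from left to right, this step is a 1,3-dipolar cycloaddition of a nitrile ylide to an alkene.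

Two bonds form: C8-C9 joins the carbon with the ethyl group to the carbon with the difluoromethyl group, and C5-C4 joins the methylene end to the carbon with the hydrogen. C9-C4 drops to a single bond. The product has two five-membered rings that share one bond, and it carries no formal charges. C4 and C9 are drawn as stereocentres, and the ethyl group stays on C8, now double-bonded to N1.

Energies and bond orders come next. The setting, unless another is named: electronic energy, B3LYP-D3(BJ)/def2-SVP, the gas phase, with a barrier measured from the complex of the two partners. Here by bond order is meant the Wiberg bond order in the IAO basis.

Where on the path does the transition state lie? The transition state comes at 36% of the stretch of the path in which the bonds change. The pairs to look at there are C8 with C9 and C5 with C4. 36% of the way along the stretch of the path in which the bonds change, the electronic energy at B3LYP-D3(BJ)/def2-SVP in the gas phase lies 7.7 kcal/mol above the complex of the two partners; C8-C9 measures 2.45 Å (bond order 0.19), C5-C4 measures 2.55 Å (0.22).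

How high is the barrier? The calculation gives a 7.7 kcal/mol barrier in electronic energy above the complex of the two partners at B3LYP-D3(BJ)/def2-SVP in the gas phase. Beside it stands a 9.4 kcal/mol barrier in electronic energy above the complex of the two partners at ωB97M-V/def2-TZVP//B3LYP-D3(BJ)/def2-SVP in the gas phase.

How far have the two forming bonds come at the transition state? At the transition state the two forming bonds stand, on average, at 21% of their change in bond order; under 40% counts as early and over 60% as late, so it is early; the per cent of the stretch measures something else, the place on the way.

What are the lengths of C8-C9 and C5-C4 at a point beyond the transition state? 76% of the way along the stretch of the path in which the bonds change, the electronic energy at B3LYP-D3(BJ)/def2-SVP in the gas phase lies 20.4 kcal/mol below the complex of the two partners; C8-C9 measures 2.04 Å (bond order 0.69), C5-C4 measures 1.89 Å (0.82).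

At 76% of that stretch the path is not yet at its end: the energy there lies 45.9 kcal/mol above the minimum at the product end of the path. The step as a whole has a reaction energy of -66.3 kcal/mol in electronic energy between the minima at the two ends of the path at B3LYP-D3(BJ)/def2-SVP in the gas phase. This step's reaction energy is better taken from ωB97M-V/def2-TZVP, which on the same geometries gives -73.9 kcal/mol.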